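Student: Which bonds change in this step, and what separates its two sides?

Tutor: Begin with the groups at the reacting atoms in the drawing, `COC(=O)[CH:5]=[N+:2]=[N-:3].CCO[C:9]#[CH:6]>>CCO[C:9]1=[CH:6][N:3]=[N:2][C@H:5]1C(=O)OC`. As drawn, from left to right, this step is a 1,3-dipolar cycloaddition of a diazo compound to an alkyne. The diazo compound is a methyl ester: C5 carries the ester group and one hydrogen and is joined by a double bond to N2, which bears a formal positive charge, and the chain ends at N3, which bears a formal negative charge. The alkyne is terminal: C9 carries the ethoxy group through its oxygen, and C6, at the other end of the triple bond, carries a hydrogen. The product side holds one neutral molecule with a ring of five atoms: C5, N2, N3, C6 and C9. Two bonds are new there. C5-C9 forms between the diazo carbon and the alkyne carbon that bears the oxygen, and N3-C6 forms between the terminal nitrogen and the terminal alkyne carbon. C5-N2 drops to a single bond, and C9-C6, drawn triple on the reactant side, drops to a double bond. Both formal charges are gone from the product as drawn. C5 stands there as a stereocentre, drawn as one configuration.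

A reaction energy here is the product side's energy less the reactant side's, taken between the separate, relaxed molecules of the two sides; energies, geometries and harmonic frequencies alike come from B3LYP-D3(BJ)/def2-SVP, gas phase; throughout this class two molecules become one; each species counts as an ideal gas at 1 atm, 298.15 K. This step has an electronic reaction energy of -54.5 kcal/mol; in free energy it stands at -36.8 kcal/mol: a correction of +17.7 kcal/mol. By itself the entropy term is +14.4 kcal/mol: of two molecules' translation and rotation only one molecule's is left in the product; zero-point energy and thermal enthalpy make up the other +3.3 kcal/mol of the correction. Leaving the class aside and counting all 22,021 computed steps in which two molecules become one, none larger than 28 non-hydrogen atoms, +18.1 kcal/mol is the median correction, and from +16.1 kcal/mol to +19.7 kcal/mol lie four in five; a step of an unknown class can go by this: add 18.1 kcal/mol to its electronic reaction energy, give or take 2.0 kcal/mol. The margin is too narrow for some kinds of joining, though, whose correction is only about 15 kcal/mol. Within the class, over 479 counted steps, the correction has its median at +17.6 kcal/mol; +15.8 kcal/mol to +19.3 kcal/mol holds four of five; the step told here stands inside that range. With the class known, add 17.6 kcal/mol to a further step's electronic reaction energy to get the one in free energy, with a margin of 1.8 kcal/mol, that range's farthest reach from its median; such a margin covers the correction alone and says nothing of how accurate either reaction energy is. For this step the coarser estimate is -36.4 kcal/mol, the computed value -36.8 kcal/mol: 0.4 kcal/mol away, inside the coarser rule's margin of 2.0 kcal/mol. Worked with the class's median, -54.5 kcal/mol plus 17.6 kcal/mol comes to -36.9 kcal/mol, 0.1 kcal/mol from the computed -36.8 kcal/mol, inside the class's margin of 1.8 kcal/mol; of the two the class's rule lands nearer.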